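In the step `CC[C@:4]1(c2cccc(Cl)c2)[CH2:6][C:9](=O)[O:1]1>>CC[C:4](c1cccc(Cl)c1)=[O:1].O=[C:9]=[CH2:6]`, which bonds go, and how high is the climb?

Let us take it patiently and begin with the ring, `CC[C@:4]1(c2cccc(Cl)c2)[CH2:6][C:9](=O)[O:1]1`, and with what sits on it. The ring of the drawn reactant has four atoms. They are C4, C6, C9 and O1. C4 is a quaternary carbon: it carries an ethyl group and a meta-chlorophenyl group, and inside the ring it is bonded to O1 and to C6. C6 is a methylene group between C4 and C9. C9 carries a carbonyl oxygen outside the ring and is bonded to O1 inside it.

Now look at the other side of the arrow. There stand two molecules, `CC[C:4](=[O:1])c1cccc(Cl)c1` and `[CH2:6]=[C:9]=O`. The ethyl group, the aryl ring and O1 all stay on C4. The second molecule holds C6, C9 and the carbonyl oxygen of C9. Reading the two sides against each other, C6-C4 breaks and O1-C9 breaks. C4-O1 rises to a double bond, and C6-C9 rises to a double bond.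

As drawn, from left to right, this step is a [2+2] cycloreversion of a beta-lactone to a ketene and a carbonyl compound.

Before any numbers, ask what the structures alone would lead one to expect. The forecaster reasoned that stretching C6-C4 would let positive charge build on C4. The aryl ring and the oxygen lone pair should help to carry that charge there. The negative charge left on C6 should spread onto the carbonyl group at C9. Breaking O1-C9 would instead put negative charge on O1 and positive charge on C9, with no help from the aryl ring. The forecaster concluded that C6-C4 would change well ahead of O1-C9. The forecaster reasoned that the strong C6-C4 bond would have to give way before the new double bonds paid much back, and it judged the barrier from that cost. It expected the transition state to sit centrally on the path. The forecaster pictured a path running in two stages.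

Now we walk the path from the reactant end. Barriers are counted from the minimum at the reactant end of the path; unless something else is named they are given in electronic energy, in the gas phase, at B3LYP-D3(BJ)/def2-SVP. The bond orders are of Wiberg's kind, in the IAO basis. The two ring bonds that break deserve our attention, C6-C4 and O1-C9. At each point, note its place in the stretch, its energy, and the length and bond order of each of these bonds. Here is a point on the climb to start from.

27% into the stretch of the path in which the bonds change, the electronic energy at B3LYP-D3(BJ)/def2-SVP in the gas phase stands at 36.1 kcal/mol above the minimum at the reactant end of the path; C6-C4 is 2.01 Å long (bond order 0.73), O1-C9 is 1.43 Å long (0.90).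

Where does the top of the climb lie?

The transition state lies at 59% of the stretch of the path in which the bonds change. The blind forecast that the transition state would be central holds: judged by how far the bond changes have come, the transition state is central.

And how high is that top? The calculation gives a barrier in electronic energy above the minimum at the reactant end of the path at B3LYP-D3(BJ)/def2-SVP in the gas phase that comes to 48.4 kcal/mol. Beside it stands a barrier in electronic energy above the minimum at the reactant end of the path at ωB97M-V/def2-TZVP//B3LYP-D3(BJ)/def2-SVP in the gas phase that comes to 55.1 kcal/mol. On the height, the blind forecast of 46.0 kcal/mol for the barrier in electronic energy above the minimum at the reactant end of the path at B3LYP-D3(BJ)/def2-SVP in the gas phase was 2.4 kcal/mol too low.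

Do the two ring bonds change together, or one after the other? Take them one at a time. C6-C4 is half changed at 45% of the stretch of the path in which the bonds change. O1-C9 is half changed at 63% of that stretch. C6-C4 is further along than O1-C9 at the transition state. Regarding the sequence, the blind forecast that C6-C4 would change before O1-C9 along the path has the numbers leaning its way: they put C6-C4 ahead, though not by enough on every measure for a firm call.

The shape of the whole profile is the next matter. The forecast that the path would run in two stages does not hold: the path has a single stage.

Now look beyond the saddle point, at the same two ring bonds once more. 96% into the stretch of the path in which the bonds change, the electronic energy at B3LYP-D3(BJ)/def2-SVP in the gas phase stands at 35.4 kcal/mol above the minimum at the reactant end of the path; C6-C4 is 2.72 Å long (bond order 0.03), O1-C9 is 2.14 Å long (0.11). At 96% of that stretch the path is not yet at its end: the energy there lies 13.7 kcal/mol above the minimum at the product end of the path. The step as a whole carries a 21.7 kcal/mol reaction energy in electronic energy between the minima at the two ends of the path at B3LYP-D3(BJ)/def2-SVP in the gas phase.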